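The forecaster thought at once of two small rings that would give way to one ring of five atoms. The reactant is `[H]/N=[C:3]1\[CH2:7][C:4]12NN[C:2]2=O`, and the product is `[H]/N=[C:3]1/[C:2](=O)NN[C:4]1=[CH2:7]`. Anyone can read the bookkeeping off the drawings. In the reactant C3, C7 and C4 make a three-membered ring, and C4 is also a corner of a four-membered ring that holds two nitrogens and the carbonyl carbon C2. In the product C2 sits next to C3, the two nitrogens span from C2 to C4, and C7 hangs outside the ring as a methylene group on C4. Between the two drawings C2-C4 breaks, C3-C7 breaks, C2-C3 forms, and C4-C7 rises to a double bond. The four reacting atoms make up a four-membered ring at the saddle point.

The forecaster reasoned that the opening of both small rings should make the product the more stable side by a wide margin. It reasoned that this release would bring the barrier down against that of an ordinary shift, but that reorganising three bonds in one step would cost something. The forecaster argued that the carbonyl carbon should be a reasonable centre for C3 to capture, and that the imine group on C3 would help to stabilise the transition state. It expected the new C2-C3 bond to be still fairly long at the saddle point, since two bonds would have to break while only one forms. The forecaster pictured C2-C4 as stretched at that point, but as the tighter of the two contacts to C2. On the look of the transition state its guess was central.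

Now the geometry. At the saddle point the calculation gives lengths of 1.89 Å for C2-C4 and 2.25 Å for C3-C7 and 2.28 Å for C2-C3 at the transition state. To see what these distances mean for the bonding one needs bond orders, and here the charges are IAO charges and the bond orders are of Wiberg's kind, in the IAO basis, at B3LYP-D3(BJ)/def2-SVP on the data set's geometries. The calculation gives a C2-C4 bond order of 0.44 at the transition state and a C2-C3 bond order of 0.16. For the ring bond of the three-membered ring it gives a C3-C7 bond order of 0.30, and for the bond to the methylene carbon a C4-C7 bond order of 1.29. On how far each has come: C3-C7 has made 71% of its change in bond order, and C2-C4 has made 52% of its change in bond order. For the new bond, C2-C3 has made 17% of its change in bond order. Over the set, on average the three forming and breaking bonds stand at 47% of their change in bond order. The charges at the same geometry include a charge of -0.43 e on C7 and a charge of 0.40 e on C2.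

That leaves the question of how high the saddle point stands. A word on convention: unless something else is named, an energy here is an electronic energy at B3LYP-D3/TZVP in the gas phase, and a barrier is counted from the reactant as the data set optimised it on its own. The RGD1 data set reports no path followed from this saddle point at a DFT level; it assigned the saddle point to this reaction with a trained classifier; the energies, at B3LYP-D3/TZVP, are the set's own, and the bond orders and charges are ours, at B3LYP-D3(BJ)/def2-SVP on the set's geometries. The data set lists this step in the opposite direction: the side told here as the reactant is the one that it lists as the product, and the barrier told here is counted from the data set's own energies of the saddle point and of that side. For the climb the calculation gives a 49.6 kcal/mol barrier in electronic energy at B3LYP-D3/TZVP in the gas phase (above the reactant as the data set optimised it on its own). Between the two sides it gives a -46.8 kcal/mol reaction energy in electronic energy at B3LYP-D3/TZVP in the gas phase (between the molecules of the two sides, each as the data set optimised it on its own). For the way back it gives a reverse barrier of 96.4 kcal/mol in electronic energy at B3LYP-D3/TZVP in the gas phase (above the product as the data set optimised it on its own).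

Now the verdicts, item by item. On the bond that C2 gives up: the blind forecast of 1.95 Å for C2-C4 at the transition state came out 0.06 Å too long, which counts as a hit. On the bond that C2 makes: the forecast of 2.10 Å for C2-C3 came out 0.18 Å too short. On the look of the saddle point: the blind forecast that the transition state would be central holds: the saddle point is central. On the height of the climb: the blind forecast of 32.0 kcal/mol for the barrier in electronic energy at B3LYP-D3/TZVP in the gas phase (above the reactant as the data set optimised it on its own) came out 17.6 kcal/mol too low.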